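`O=[C:9]1[CH:8]=[C:1](C(F)(F)F)[C@@H:5]1c1cccnc1`

A: The bonds at stake are C9-C5, C9-C8, C1-C5 and C8-C1 in `O=[C:9]1[CH:8]=[C:1](C(F)(F)F)[C@@H:5]1c1cccnc1>>O=[C:9]=[CH:8]/[C:1](C(F)(F)F)=[CH:5]\c1cccnc1`. C9-C5 breaks and the four-membered ring opens. C9-C8 rises to a double bond, C1-C5 rises to a double bond, and C8-C1 drops to a single bond.

B: And the substituents?

A: The trifluoromethyl group stands on C1, the pyridine ring stands on C5, and the oxygen stays on C9. As drawn, from left to right, this step is an electrocyclic ring opening of a cyclobutenone to a vinylketene.

B: Where was the geometry found?

A: The saddle point and the minima on both sides were optimised at B3LYP-D3(BJ)/def2-SVP. Every other level here is a single point on those geometries.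

B: How high is the barrier at that level? What is the reaction energy? And how far does each other level shift the barrier?

A: Energies are given in electronic energy at B3LYP-D3(BJ)/def2-SVP in the gas phase, unless something else is named, and a barrier is counted from the reactant at its lowest located minimum. For this step the calculation gives a barrier of 25.1 kcal/mol in electronic energy above the reactant at its lowest located minimum at B3LYP-D3(BJ)/def2-SVP in the gas phase. The two sides are linked by a reaction energy in electronic energy between the separate, relaxed molecules of the two sides at B3LYP-D3(BJ)/def2-SVP in the gas phase that comes to -9.5 kcal/mol.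

B: What of B3LYP/def2-SVP, the same basis set with the dispersion term left out?

A: There the step has a barrier of 25.7 kcal/mol in electronic energy above the reactant at its lowest located minimum at B3LYP/def2-SVP//B3LYP-D3(BJ)/def2-SVP in the gas phase. Its two sides show a reaction energy in electronic energy between the separate, relaxed molecules of the two sides at B3LYP/def2-SVP//B3LYP-D3(BJ)/def2-SVP in the gas phase that comes to -9.4 kcal/mol. At B3LYP-D3(BJ)/def2-SVP, in electronic energy, the D3(BJ) dispersion term moves the barrier, counted from the reactant at its lowest located minimum, by 0.6 kcal/mol, which counts as about the same.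

B: Now the basis set. What comes out of B3LYP-D3(BJ)/6-31G(d) on these geometries?

A: This single point yields a barrier of 25.4 kcal/mol in electronic energy above the reactant at its lowest located minimum at B3LYP-D3(BJ)/6-31G(d)//B3LYP-D3(BJ)/def2-SVP in the gas phase. For the two sides it yields a reaction energy in electronic energy between the separate, relaxed molecules of the two sides at B3LYP-D3(BJ)/6-31G(d)//B3LYP-D3(BJ)/def2-SVP in the gas phase that comes to -8.8 kcal/mol. Set against B3LYP-D3(BJ)/def2-SVP, B3LYP-D3(BJ)/6-31G(d)//B3LYP-D3(BJ)/def2-SVP moves the barrier, counted from the reactant at its lowest located minimum, by 0.3 kcal/mol, which counts as about the same, both in electronic energy in the gas phase.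

B: And another functional on that basis set, M06-2X/6-31G(d)?

A: Here we have a barrier of 29.1 kcal/mol in electronic energy above the reactant at its lowest located minimum at M06-2X/6-31G(d)//B3LYP-D3(BJ)/def2-SVP in the gas phase. Beside it stands a reaction energy in electronic energy between the separate, relaxed molecules of the two sides at M06-2X/6-31G(d)//B3LYP-D3(BJ)/def2-SVP in the gas phase that comes to -7.3 kcal/mol. Set against B3LYP-D3(BJ)/def2-SVP, M06-2X/6-31G(d)//B3LYP-D3(BJ)/def2-SVP raises the barrier, counted from the reactant at its lowest located minimum, by 4.0 kcal/mol, both in electronic energy in the gas phase.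

B: And the last one, with a basis set of its own: what does it give for this saddle point and the two sides?

A: For the saddle point we get a barrier of 30.0 kcal/mol in electronic energy above the reactant at its lowest located minimum at ωB97X-D/6-311+G(d,p)//B3LYP-D3(BJ)/def2-SVP in the gas phase. For the two sides we get a reaction energy in electronic energy between the separate, relaxed molecules of the two sides at ωB97X-D/6-311+G(d,p)//B3LYP-D3(BJ)/def2-SVP in the gas phase that comes to -4.6 kcal/mol. Set against B3LYP-D3(BJ)/def2-SVP, ωB97X-D/6-311+G(d,p)//B3LYP-D3(BJ)/def2-SVP raises the barrier, counted from the reactant at its lowest located minimum, by 4.9 kcal/mol, both in electronic energy in the gas phase.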